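`CCNC(=O)c1[nH]c2c(=O)n(C)[cH:4][c:9](-[c:1]3[c:8](-[n:3]4c5ccccc5c[cH:7]4)ccc(S(=O)(=O)CC)[cH:10]3)[c:2]2[cH:6]1`

A: Take the bond C9-C1 in this molecule: `CCNC(=O)c1[nH]c2c(=O)n(C)[cH:4][c:9](-[c:1]3[c:8](-[n:3]4c5ccccc5c[cH:7]4)ccc(S(=O)(=O)CC)[cH:10]3)[c:2]2[cH:6]1`.

B: C9 sits in a pyridone ring with a methyl on its nitrogen, and that ring shares an edge with a pyrrole carrying an ethyl amide beside its nitrogen. C1 sits in a benzene ring, where the carbon beside C10 holds an ethyl sulfonyl group and C8 holds an indole through its nitrogen, N3.

A: What happens at that bond, then?

B: No bond forms or breaks: this is a turn about the single bond between two aromatic rings, through the point where they lie in one plane.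

A: Which atoms flank it, and what does each carry?

B: Next to the axis, C8 bears an aryl ring, C10 bears a hydrogen, C2 belongs to a fused ring and C4 bears a hydrogen.

A: Which neighbour meets which as the rings pass?

B: In the flat form C2 lines up with C10, and C4 with C8. The other way through the plane, with C2 facing C8, was not computed.

A: The drawing leaves the rest open: how far do the rings turn, how tight do the contacts get, and how tall is the barrier? Start with the turn.

B: The twist of one ring against the other moves from about 45° through 1° at the saddle point to about 45°. At the saddle point the torsion angle C2-C9-C1-C8 comes to -179°.

A: What happens where C2 meets C10?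

B: The nearest approach on that side is H6···H10 at 1.68 Å.

A: And where C4 meets C8?

B: At the saddle point H4···N3 is down to 2.13 Å.

A: Does the indole stay still on its bond through all this?

B: C8-N3 turns as well on the way.

A: Does the frame around the axis give way at all?

B: Before the turn C9-C1 is 1.48 Å, at the saddle point 1.49 Å, after the turn 1.48 Å. Before the turn the angle C2-C9-C1 is 121°, at the saddle point 124°, after the turn 122°.

A: Now the barrier. How tall is it?

B: Energies are electronic, for the gas phase, and a barrier counts from the starting minimum; a free energy is named as such. OrbMol v2, a neural network potential taught on ωB97M-V/def2-TZVPD results, gave the structures and energies; only one starting conformer was followed. The path passes over a saddle point 7.7 kcal/mol above the start in electronic energy.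

A: And once heat and entropy are counted?

B: The path carries a barrier of 8.9 kcal/mol in free energy (298 K, Grimme's low modes).

A: Start and end are drawn alike. Do they also share an energy?

B: Counted from the start, the final form is 1.4 kcal/mol higher in electronic energy. The free energy of the step comes to 1.4 kcal/mol.

A: And the return from the final form?

B: The profile holds a barrier of 6.3 kcal/mol in electronic energy for the way back.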